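How does this six-membered ring give up its sulfur dioxide, and how high is the barrier on the way?

Good question, and we can take it slowly, reading the structures as we go. We begin at the reactant end of the path, with the intact ring `O=C(C(F)(F)F)[C@@H:4]1[CH:7]=[CH:6][CH2:8][O:3][S@:2]1=O`. Walk round that ring and you meet six atoms: S2, O3, C8, C6, C7 and C4, and then S2 again. S2 carries a further oxygen outside the ring, doubly bonded to it, and O3 links S2 to the methylene carbon C8. C6 and C7 share the one carbon-carbon double bond of the ring. C4 is the ring carbon bonded to S2 and C7, and it bears a carbonyl group whose carbon carries the trifluoromethyl group.

Now set that beside the step as drawn: `O=C(C(F)(F)F)[C@@H:4]1[CH:7]=[CH:6][CH2:8][O:3][S@:2]1=O>>O=C(C(F)(F)F)/[CH:4]=[CH:7]/[CH:6]=[CH2:8].O=[S:2]=[O:3]`. The step drawn here, read from left to right, is a retro-hetero-Diels-Alder loss of sulfur dioxide from a sultine to a diene.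

Compare the two sides and the bookkeeping is plain. Two bonds break, C4-S2 and C8-O3, and the ring is gone. S2 leaves with both of its oxygens, and O3-S2 rises to a double bond. The four carbons stay joined in a chain: C4-C7 rises to a double bond, C6-C8 rises to a double bond, and C7-C6 drops to a single bond. The carbonyl group and its trifluoromethyl group stay on C4.

What the structures leave open is how the energy runs along this path and where on it the transition state stands. To follow that we need two conventions. What follows is electronic energy at B3LYP-D3(BJ)/def2-SVP in the gas phase wherever nothing else is named, with each barrier counted from the minimum at the reactant end of the path. By bond order is meant the Wiberg bond order in the IAO basis, by charge the IAO charge.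

Keep your eye on the two bonds that break, C4-S2 and C8-O3. At 1% of the stretch of the path in which the bonds change the electronic energy at B3LYP-D3(BJ)/def2-SVP in the gas phase is 1.2 kcal/mol above the minimum at the reactant end of the path, with C4-S2 at 2.10 Å (bond order 0.62), C8-O3 at 1.46 Å (0.89).

Where does the transition state lie? The transition state lies at 47% of the stretch of the path in which the bonds change. And how far have the bond changes come by then? Judged by how far the bond changes have come at the transition state, 55% on average (under 40% early, over 60% late), the transition state is central; the per cent of the stretch says where it lies on the way, which is another measure. How high is it? The calculation finds a 12.0 kcal/mol barrier in electronic energy above the minimum at the reactant end of the path at B3LYP-D3(BJ)/def2-SVP in the gas phase. Beside that stands an 18.3 kcal/mol barrier in electronic energy above the minimum at the reactant end of the path at ωB97M-V/def2-TZVP//B3LYP-D3(BJ)/def2-SVP in the gas phase. The path runs in one stage.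

Now return to C4-S2 and C8-O3 once more. At 75% of the stretch of the path in which the bonds change the electronic energy at B3LYP-D3(BJ)/def2-SVP in the gas phase is 6.8 kcal/mol above the minimum at the reactant end of the path, with C4-S2 at 2.66 Å (bond order 0.13), C8-O3 at 2.32 Å (0.12). At 75% of that stretch the path is not yet at its end: the energy there lies 6.4 kcal/mol above the minimum at the product end of the path. The step as drawn comes out with a reaction energy in electronic energy between the minima at the two ends of the path at B3LYP-D3(BJ)/def2-SVP in the gas phase that comes to 0.4 kcal/mol. A basis as small as def2-SVP describes oxidised sulfur poorly. On the same geometries the more reliable ωB97M-V/def2-TZVP gives this step a reaction energy of -3.0 kcal/mol. In electronic energy the step is therefore downhill, not uphill.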